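`C[N-:5][N+:8]#[C:1]c1cccc(F)c1.c1csc([CH:7]=[O:3])c1`

The ring of reacting atoms at the saddle point has five members, C1, N8, N5, C7 and O3, in the step `C[N-:5][N+:8]#[C:1]c1cccc(F)c1.c1csc([CH:7]=[O:3])c1>>C[N:5]1[N:8]=[C:1](c2cccc(F)c2)[O:3][C@@H:7]1c1cccs1`. The step drawn here, read from left to right, is a 1,3-dipolar cycloaddition of a nitrile imine to a carbonyl group.

Reading the left side, `C[N-:5][N+:8]#[C:1]c1cccc(F)c1` has a methyl group on N5, which bears the negative formal charge, and N8, which bears the positive one, stands between N5 and C1. C1 carries the fluorinated benzene ring. The partner `[O:3]=[CH:7]c1cccs1` is an aldehyde, with C7 attached to the thiophene ring and joined to O3 by a double bond. Two bonds form: C1-O3 and N5-C7. O3-C7 drops to a single bond. C1-N8 is drawn triple on the left and double on the right. The product holds a five-membered ring of N5, N8, C1, O3 and C7, and it bears no formal charges.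

The saddle point and the minima on both sides were optimised at B3LYP-D3(BJ)/def2-SVP in the gas phase. Two further levels enter as single points on those geometries. A barrier is always a barrier at some level, so the questions here are plain ones. How high is the barrier to this saddle point at the level of the optimisation? What happens to that number when the functional changes and the basis set stays? What happens when the basis set changes and the functional stays?

As a convention, unless something else is named, an energy here is an electronic energy at B3LYP-D3(BJ)/def2-SVP in the gas phase and a barrier is counted from the separated molecules.

Take the level that keeps the basis set of the optimisation. Going from B3LYP-D3(BJ)/def2-SVP to B3LYP/def2-SVP//B3LYP-D3(BJ)/def2-SVP, in electronic energy in the gas phase, raises the barrier, counted from the separated molecules, by 7.5 kcal/mol. The other single point keeps the functional and changes the basis set. Going from B3LYP-D3(BJ)/def2-SVP to B3LYP-D3(BJ)/6-31G(d)//B3LYP-D3(BJ)/def2-SVP, in electronic energy in the gas phase, moves the barrier, counted from the separated molecules, by 0.3 kcal/mol: the two values count as about the same.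

Now for the barriers themselves. The barrier in electronic energy above the separated molecules in the gas phase, always with the saddle point and the minima on both sides as optimised at B3LYP-D3(BJ)/def2-SVP, comes to 0.6 kcal/mol at B3LYP-D3(BJ)/def2-SVP, 8.1 kcal/mol at B3LYP/def2-SVP and 0.9 kcal/mol at B3LYP-D3(BJ)/6-31G(d).

The two partners also have a complex on the path, and that offers a second zero. How high does the saddle point stand above it? The calculation gives a barrier of 10.2 kcal/mol in electronic energy above the complex of the two partners at B3LYP-D3(BJ)/def2-SVP in the gas phase. Beside that stands a barrier of 9.8 kcal/mol in electronic energy above the complex of the two partners at B3LYP-D3(BJ)/6-31G(d)//B3LYP-D3(BJ)/def2-SVP in the gas phase. Counted from the complex of the two partners the barrier in electronic energy at B3LYP-D3(BJ)/def2-SVP in the gas phase is 9.6 kcal/mol higher than counted from the separated molecules. Keep basis-set superposition in mind: with a double-zeta basis, partners that sit close use each other's basis functions, so the complex and the saddle point both come out a few kcal/mol too low relative to the separated molecules.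

There remains the energy between the two ends of the step, taken level by level. For the level of the optimisation, the step has a reaction energy that comes to -50.8 kcal/mol in electronic energy between the separate, relaxed molecules of the two sides at B3LYP-D3(BJ)/def2-SVP in the gas phase. Next comes a reaction energy that comes to -44.0 kcal/mol in electronic energy between the separate, relaxed molecules of the two sides at B3LYP/def2-SVP//B3LYP-D3(BJ)/def2-SVP in the gas phase. The remaining single point gives a reaction energy that comes to -50.6 kcal/mol in electronic energy between the separate, relaxed molecules of the two sides at B3LYP-D3(BJ)/6-31G(d)//B3LYP-D3(BJ)/def2-SVP in the gas phase.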